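A six-membered ring from two open chains: the forecaster thought of a ring closure in a single event as soon as it saw the structures. I follow that reasoning before I look at any number.

I read the drawing. Partner A is `[CH2:5]=[CH:1]/[CH:2]=[CH:6]/F`, which bears C1, C2, C5 and C6, and partner B is `CC(=O)/[CH:3]=[CH:9]/Cl`, which bears C3 and C9. C5-C3 forms and C6-C9 forms. C1-C2 rises to a double bond. C5-C1 drops to a single bond, and C2-C6 and C3-C9 each drop to a single bond too. C6 bears the fluorine. C9 bears the chlorine. C3 bears the acetyl group. C5 is a plain methylene end. The reacting atoms form a ring of six atoms at the saddle point, and the arrangement is exo.

Now the height of the climb. The forecaster reasoned that the acetyl group pulls density out of the two-carbon partner. It thought that fluorine gives through its lone pairs and takes back through the bond framework, so that the four-carbon partner should be roughly neutral in reactivity. To the forecaster the two molecules were not a strongly matched pair, so it expected a barrier somewhat above that of the parent unsubstituted case.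

Now the two new bonds. The forecaster argued that the unsubstituted end of the four-carbon chain should carry the largest frontier coefficient, and that its new bond should therefore be the tighter contact at the saddle point. It expected the bond between the two halogen-bearing carbons to be clearly the more stretched of the two.

Now the place of the saddle point. The forecaster pictured both contacts as well beyond a full single bond, with the ring partly assembled. It concluded that the saddle point should lie in the middle of the path.

That is the forecast. I turn to the calculation and take the lengths one at a time. I start at the methylene end, where the optimised saddle point has C5-C3 at 2.37 Å at the transition state. On that contact, the forecast of 2.15 Å for C5-C3 was 0.22 Å too short. I move to the halogen end. There the structure shows C6-C9 at 2.12 Å. The forecast of 2.35 Å for C6-C9 was 0.23 Å too long.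

How far have the bonds come? I need a convention: charges are IAO charges and bond orders are Wiberg bond orders in the IAO basis, at B3LYP-D3(BJ)/def2-SVP. By that count C5-C3 has made 31% of its change in bond order at the transition state, and C6-C9 has made 40% of its change in bond order. I also note that the two forming bonds have made 35% of their change in bond order on average. As for where the saddle point lies, the blind forecast that the transition state would be central does not hold: the transition state is early.

Only the energy is left. I fix what an energy means in these lines: unless something else is named, an energy here is an electronic energy at ωB97M-V/def2-TZVP on geometries from B3LYP-D3(BJ)/def2-SVP in the gas phase, and a barrier is counted from the separated molecules. The climb comes out as a 17.5 kcal/mol barrier in electronic energy above the separated molecules at ωB97M-V/def2-TZVP//B3LYP-D3(BJ)/def2-SVP in the gas phase. For this height, the blind forecast of 19.0 kcal/mol for the barrier in electronic energy above the separated molecules at ωB97M-V/def2-TZVP//B3LYP-D3(BJ)/def2-SVP in the gas phase was 1.5 kcal/mol too high, which counts as a hit.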